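`CO[C:9]1=[C:7](C)[CH2:6][S:4](=O)(=O)[CH2:2]1>>CO[C:9]([C:7](C)=[CH2:6])=[CH2:2].O=[S:4]=O`

`CC(=O)OC[C:9]1=[C:7](C)[CH2:6][S:4](=O)(=O)[CH2:2]1>>CC(=O)OC[C:9]([C:7](C)=[CH2:6])=[CH2:2].O=[S:4]=O`

Read from left to right, both reactions drawn here are of one class: each is a cheletropic loss of sulfur dioxide from a 3-sulfolene to a diene.

Same in both the methoxy member and the acetoxymethyl member: a five-membered ring of one sulfur and four carbons, with one carbon-carbon double bond and two oxygens on the sulfur. Round the ring the atoms run S4, C2, C9, C7, C6, and back to S4. C9 and C7 are the doubly bonded pair, C7 carries a methyl group, and C2 and C6 are the methylene carbons on S4. The bond changes are shared as well. C6-S4 breaks and C2-S4 breaks, and no new bond appears between atoms that were apart. C6-C7 rises to a double bond, C9-C2 rises to a double bond, and C7-C9 drops to a single bond. S4 leaves with its two oxygens as sulfur dioxide, and the chain C2, C9, C7, C6 stays behind as the diene, with the methyl group on C7. The changed group is the one on C9. In the methoxy member, an oxygen bearing a methyl is bonded directly to C9. In the acetoxymethyl member, C9 carries a methylene carbon, and that carbon holds the oxygen of an acetate ester. Either way the group sits on an atom of two bonds that change order, and it stays on C9 in the diene. C9 has no bond to S4; its neighbour C2 does.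

A barrier means, for both members, the height above the reactant at its lowest located minimum; electronic energy and the gas phase hold for every barrier here; one set of geometries, from B3LYP-D3(BJ)/def2-SVP, serves both levels; which barrier is the lower is said only for gaps over 1.0 kcal/mol.

The methoxy member's barrier stands at 17.9 kcal/mol and the acetoxymethyl member's at 18.7 kcal/mol at B3LYP-D3(BJ)/def2-SVP: 0.8 kcal/mol apart, and so too close to call.

At ωB97M-V/def2-TZVP one finds a barrier of 31.4 kcal/mol for the methoxy member and of 32.6 kcal/mol for the acetoxymethyl member: the methoxy member has the lower one, by 1.2 kcal/mol.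

The methoxy member's barrier moves by +13.5 kcal/mol from B3LYP-D3(BJ)/def2-SVP to ωB97M-V/def2-TZVP, the acetoxymethyl member's by +13.9 kcal/mol; with its sign, as the acetoxymethyl member's barrier less the methoxy member's, the gap reads +0.8 kcal/mol and then +1.2 kcal/mol: a move of 0.4 kcal/mol.

Among 397 counted pairs that 293 reactions of the class form, the median size of a barrier's move is 13.9 kcal/mol, that of a gap's move 0.6 kcal/mol; 1.1 kcal/mol or less holds for eight of ten gaps; the order that is called at B3LYP-D3(BJ)/def2-SVP, in 225 pairs, stands at ωB97M-V/def2-TZVP in 188, is turned round in none and is too close to call in 37; the count holds this pair too.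

If a further pair of this class is in question, the gap at ωB97M-V/def2-TZVP is usually found within 1.1 kcal/mol of the gap at B3LYP-D3(BJ)/def2-SVP; a single barrier is another matter: its median move, 13.9 kcal/mol, is at least twice the gap's, 0.6 kcal/mol; what is counted is how the change of level carries through a pair, not the error of either level.

For this pair the gap's move is 0.4 kcal/mol: within the 1.1 kcal/mol of eight in ten; too close to call at B3LYP-D3(BJ)/def2-SVP, the pair's order is called at ωB97M-V/def2-TZVP: the methoxy member has the lower barrier.

How often such an estimate holds was counted on some computed cases of the class; for further cases it may hold less often.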